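Let us begin with what the forecaster could see: the structures, the bonds that change, the level and the medium. It saw no number of the calculation, so whatever it said about lengths and heights came from the drawing alone. We put the same drawing on the board: `CC[C@]1(C)C[C@@H:9]2[CH:5]=[N:2][C@@:1]1(C(=O)OC)[N:4]=[N:7]2>>CC[C@]1(C)C[CH:9]=[CH:5][N:2]=[C:1]1C(=O)OC.[N:7]#[N:4]`.

As drawn, from left to right, this step is a retro-Diels-Alder loss of dinitrogen from the bicyclic adduct of an azine and an alkene.

We read the drawing before we ask for any number. C1 and C9 are the bridgeheads of the reactant, and three bridges of two atoms each join them. N4 and N7 make the azo bridge. N2 and C5 make the imine bridge. The third bridge is a methylene and the quaternary carbon with its ethyl and methyl groups. C1 also carries the ester group. Two bonds break, C1-N4 and N7-C9, and N4 and N7 leave as dinitrogen. The ring that stays has six atoms. In it C1-N2 rises to a double bond, C9-C5 rises to a double bond, and C5-N2 drops to a single bond, while outside it N4-N7 rises to a triple bond.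

Now the forecaster's reasoning. It reasoned that the ester group would spread out any radical or cationic character developing at C1, but it was mistaken about the cation: an ester is an acceptor, which spreads out a neighbouring radical but destabilises a positive charge. The forecaster expected C9, next to C5, to have only allylic-type overlap to lean on. The forecaster concluded that C1-N4 should stretch further than N7-C9 at the transition state, with both bonds still short of separation. The forecaster judged the transition state to be central because it pictured heavy stretching in both bonds. The forecaster argued that the conjugation gained in the product and the ester group on C1 should bring the barrier down. The forecaster inferred its figure for the barrier from these things.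

Now to the optimised structures, and to the bond at the bridgehead with the ester group. The calculation has C1-N4 measuring 1.53 Å at the reactant end of the path and C1-N4 measuring 1.84 Å at the transition state. The forecast of 2.35 Å for C1-N4 was 0.51 Å too long.

At the other bridgehead, the optimised structures have N7-C9 measuring 1.51 Å at the reactant end of the path and N7-C9 measuring 1.77 Å at the transition state. As to the bond at C9, the forecast of 2.05 Å for N7-C9 was 0.28 Å too long. Side by side at the saddle point, N7-C9 at the transition state, 1.77 Å, is shorter than C1-N4, 1.84 Å.

How far have the bonds come on the way to the product? Here we turn to bond orders, and bond orders are Wiberg bond orders in the IAO basis and charges are IAO charges, at B3LYP-D3(BJ)/def2-SVP. The saddle point shows C1-N4 with a bond order of 0.56 at the transition state and N7-C9 with a bond order of 0.62. Within the ring that stays, the same structure has C1-N2 with a bond order of 1.25, C9-C5 with a bond order of 1.20 and C5-N2 with a bond order of 1.60. The departing pair of nitrogens has N4-N7 with a bond order of 2.31.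

Next we ask for the progress of each breaking bond. C1-N4 has covered 38% of the way to its product bond order, and N7-C9 has covered 33% of the way to its product bond order. On average the two breaking bonds stand at 36% of their change in bond order. C1-N4 and N7-C9 are about equally far along at the transition state. Where, then, does the saddle point stand on the path? The blind forecast that the transition state would be central does not hold: the saddle point is early. Along the way, the path has a single stage.

That leaves the energy, and we fix our terms for it here. What follows is electronic energy at ωB97X-D/def2-TZVP on geometries from B3LYP-D3(BJ)/def2-SVP in the gas phase wherever nothing else is named, with each barrier counted from the minimum at the reactant end of the path. Between the two ends of the path the calculation has a reaction energy of -39.6 kcal/mol in electronic energy between the minima at the two ends of the path at ωB97X-D/def2-TZVP//B3LYP-D3(BJ)/def2-SVP in the gas phase.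

What does a continuum medium do to the barrier? Going from the gas phase to a conductor-like polarizable continuum model of acetonitrile at B3LYP-D3(BJ)/def2-SVP, in electronic energy, raises the barrier, counted from the reactant at its lowest located minimum, by 1.3 kcal/mol. Going from the gas phase to the SMD (solvation model based on density) continuum model of acetonitrile at B3LYP-D3(BJ)/def2-SVP, in electronic energy, raises the barrier, counted from the reactant at its lowest located minimum, by 1.8 kcal/mol. Going from the gas phase to a conductor-like polarizable continuum model of toluene at B3LYP-D3(BJ)/def2-SVP, in electronic energy, moves the barrier, counted from the reactant at its lowest located minimum, by 0.7 kcal/mol, which counts as about the same. Going from the gas phase to the SMD (solvation model based on density) continuum model of toluene at B3LYP-D3(BJ)/def2-SVP, in electronic energy, moves the barrier, counted from the reactant at its lowest located minimum, by 0.9 kcal/mol, which counts as about the same.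

We come last to the height of the climb itself, level by level. The barrier in electronic energy above the minimum at the reactant end of the path in the gas phase, always with the saddle point and the minima on both sides as optimised at B3LYP-D3(BJ)/def2-SVP, comes to 5.4 kcal/mol at B3LYP-D3(BJ)/def2-SVP, 7.5 kcal/mol at M06-2X/6-311+G(d,p), 7.7 kcal/mol at PBE0-D3(BJ)/def2-TZVP, 8.8 kcal/mol at ωB97M-V/def2-TZVP and 8.8 kcal/mol at ωB97X-D/def2-TZVP. The blind forecast of 28.0 kcal/mol for the barrier in electronic energy above the minimum at the reactant end of the path at ωB97X-D/def2-TZVP//B3LYP-D3(BJ)/def2-SVP in the gas phase was 19.2 kcal/mol too high.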